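Methyl member: `C=C[C:2]#[N+:5][O-:4].C[C:9]1=[CH:7]CCC1=O>>C=C[C:2]1=[N:5][O:4][C@H:7]2CCC(=O)[C@@:9]12C`. Methoxy member: `C=C[C:2]#[N+:5][O-:4].CO[C:9]1=[CH:7]CCC1=O>>C=C[C:2]1=[N:5][O:4][C@@H:7]2CCC(=O)[C@:9]12OC`. The pair shown is made of two reactions of a single class: from left to right as drawn, a 1,3-dipolar cycloaddition of a nitrile oxide to an alkene each time.

The single change between the two is the group on C9: a methyl group in the methyl member, a methoxy group, bound through its oxygen, in the methoxy member. On the left-hand side of each reaction stand two separate molecules. One is the same in both members, the nitrile oxide `C=C[C:2]#[N+:5][O-:4]`: C2 is triple-bonded to N5, N5 carries the positive charge, O4 the negative one, and a vinyl group sits on C2. The other is a five-membered carbon ring with a ketone, `C[C:9]1=[CH:7]CCC1=O` in the methyl member and `CO[C:9]1=[CH:7]CCC1=O` in the methoxy member; C9 and C7 are joined by the ring's double bond. On the right-hand side stands one molecule, `C=C[C:2]1=[N:5][O:4][C@H:7]2CCC(=O)[C@@:9]12C` in the methyl member and `C=C[C:2]1=[N:5][O:4][C@@H:7]2CCC(=O)[C@:9]12OC` in the methoxy member. C2-C9 and O4-C7 form, and that closes a new five-membered ring of C2, N5, O4, C7 and C9, which shares C9 and C7 with the carbon ring. C9-C7 drops to a single bond, C2-N5 is now a double bond, and the formal charges are gone. The changed group sits directly on C9, an atom whose bonds change, on both sides: on the left at one end of the double bond, on the right on a ring-fusion carbon bonded to C2 and C7.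

Both reaction energies are defined alike: the difference between the separate, relaxed molecules of the two sides, with the left-hand side subtracted; reactants and products keep the structures optimised at B3LYP-D3(BJ)/def2-SVP, at whichever level their energy is computed; a difference of 1.0 kcal/mol or less is too close to call; above that, the lower reaction energy is the more negative or less positive one; neither the kind of energy nor the medium changes: each number is an electronic reaction energy in the gas phase.

At B3LYP-D3(BJ)/def2-SVP the reaction energy of the methyl member is -38.7 kcal/mol and that of the methoxy member -36.5 kcal/mol; the two differ by 2.2 kcal/mol, with the methyl member the lower.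

At B3LYP-D3(BJ)/def2-TZVP, -33.3 kcal/mol is computed as the reaction energy of the methyl member, -30.8 kcal/mol as that of the methoxy member, so that the methyl member lies 2.5 kcal/mol lower.

Subtracting the methyl member's reaction energy from the methoxy member's gives the energy of a formal exchange: the methoxy member's reaction forwards, the methyl member's backwards.

From B3LYP-D3(BJ)/def2-SVP to B3LYP-D3(BJ)/def2-TZVP, +5.4 kcal/mol is the shift of the methyl member's reaction energy and +5.7 kcal/mol that of the methoxy member's: the difference goes from +2.2 kcal/mol to +2.5 kcal/mol, a change of 0.3 kcal/mol.

For this class the count runs over 865 pairs, which draw on 961 reactions: one reaction energy shifts by 4.4 kcal/mol and a pair's difference by 0.5 kcal/mol (median sizes); in eight pairs out of ten the difference changes by 0.9 kcal/mol at most; for the 624 pairs that can be ranked at B3LYP-D3(BJ)/def2-SVP, the ranking at B3LYP-D3(BJ)/def2-TZVP is the same in 541, reversed in none and too close to call in 83; this pair is part of that count.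

On a further pair from this class, take the difference at B3LYP-D3(BJ)/def2-TZVP to be its value at B3LYP-D3(BJ)/def2-SVP: within 0.9 kcal/mol of that value eight times out of ten; the ranking is kept in 541 of 624 ranked pairs; for a single reaction energy the median shift is 4.4 kcal/mol, two times the difference's 0.5 kcal/mol or more; whether either level is right in itself, these counts do not say.

This pair: a change of 0.3 kcal/mol in the difference, within the 0.9 kcal/mol that covers eight pairs in ten; the ranking is the same both times: the methyl member lies lower at B3LYP-D3(BJ)/def2-SVP and at B3LYP-D3(BJ)/def2-TZVP.

How often such an estimate holds was counted on some computed cases of the class; for further cases it may hold less often.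

With the geometries unchanged, a better level, ωB97M-V/def2-TZVP, gives reaction energies of -45.2 kcal/mol for the methyl member and -43.1 kcal/mol for the methoxy member.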